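The forecaster thought first of the electrons in `C[C:5]1(C)[CH:4]=[CH:3][CH:6]=[C:2](C=O)[S:7]1>>C[C:5](C)=[CH:4]/[CH:3]=[CH:6]\[C:2](C=O)=[S:7]`: the two of the S7-C5 sigma bond should feed into the pi system as that bond stretches. As drawn, from left to right, this step is a six-electron ring opening of a 2H-thiopyran, in which the bond from sulfur to the saturated ring carbon breaks, to an open-chain thiocarbonyl compound with a cis middle double bond.

The ring as drawn has six atoms. S7 is joined to C5 and to C2, C5 carries two methyl groups, and C2 carries a formyl group. In the drawing, S7-C5 breaks, S7-C2 rises to a double bond, C5-C4 rises to a double bond and C3-C6 rises to a double bond, while C4-C3 drops to a single bond and C6-C2 drops to a single bond. One end of the open chain is thus a thiocarbonyl carbon, C2, which still bears the formyl group. The other end is C5, now an alkene carbon with its two methyl groups.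

The forecaster reasoned that the two methyl groups would be the decisive substituents. They should stabilise the partly cationic character expected at C5 in the transition state. The formyl group on C2 was mistakenly thought to help by delocalising the electron density arriving at sulfur; the group is cross-conjugated and cannot take up that density by resonance. Against this, the forecaster judged the thiocarbonyl pi bond of the product to be weak beside the lost carbon-sulfur sigma bond, so the step should cost energy overall. The forecaster inferred that a cost of this sort would push the transition state toward the open product. The breaking bond should therefore be stretched past a normal single-bond length before the barrier is crossed. The forecaster concluded that the transition state would be late, and it guessed values for the barrier and for the S7-C5 distance there.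

Now the calculation. The path runs in one stage, and its saddle point has a single imaginary frequency of 249i cm-1. How far does the S7-C5 bond stretch on the way there? The optimised structure starts from S7-C5 at 1.86 Å at the reactant end of the path. Next comes S7-C5 at 2.64 Å at the transition state. The forecast of 2.40 Å for S7-C5 proved 0.24 Å too short.

The energies come next, and unless something else is named, barriers are counted from the minimum at the reactant end of the path and given in electronic energy, in the gas phase, at ωB97M-V/def2-TZVP//B3LYP-D3(BJ)/def2-SVP. For the whole step, the calculation gives a reaction energy of 23.6 kcal/mol in electronic energy between the minima at the two ends of the path at ωB97M-V/def2-TZVP//B3LYP-D3(BJ)/def2-SVP in the gas phase. The climb to the saddle point comes out as a barrier of 30.2 kcal/mol in electronic energy above the minimum at the reactant end of the path at ωB97M-V/def2-TZVP//B3LYP-D3(BJ)/def2-SVP in the gas phase. The blind forecast of 28.0 kcal/mol for the barrier in electronic energy above the minimum at the reactant end of the path at ωB97M-V/def2-TZVP//B3LYP-D3(BJ)/def2-SVP in the gas phase proved 2.2 kcal/mol too low.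

The remaining question concerns the bonds at the saddle point. The bond orders are of Wiberg's kind, in the IAO basis and the charges are IAO charges, at B3LYP-D3(BJ)/def2-SVP. The bond to the saturated carbon shows an S7-C5 bond order of 0.28 at the transition state. The three bonds drawn double in the open chain stand at an S7-C2 bond order of 1.46, a C5-C4 bond order of 1.45 and a C3-C6 bond order of 1.44. The two bonds drawn single in the open chain stand at a C4-C3 bond order of 1.37 and a C6-C2 bond order of 1.34. S7-C5 has made 74% of its change in bond order. The blind forecast that the transition state would be late holds: the saddle point is late.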